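`CC(C)/[CH:3]=[S+:2]/[O-:5].C[C:9]#[CH:4]>>CC(C)[C@H:3]1[S:2][O:5][C:9](C)=[CH:4]1`

`CC(C)/[CH:3]=[S+:2]/[O-:5].FC(F)(F)[C:9]#[CH:4]>>CC(C)[C@H:3]1[S:2][O:5][C:9](C(F)(F)F)=[CH:4]1`

The pair shown is made of two reactions of a single class: from left to right as drawn, a 1,3-dipolar cycloaddition of a sulfine (a thiocarbonyl oxide) to an alkyne each time.

One group separates the two reactions: the methyl member carries a methyl group where the trifluoromethyl member carries a trifluoromethyl group. On the left-hand side of each reaction stand two molecules: the sulfine, with a double bond C3-S2, a positive formal charge on S2 and a negative one on O5, and the alkyne, with a triple bond C4-C9 whose end C4 bears hydrogen. On the right-hand side stands one molecule, a five-membered ring running C3, S2, O5, C9, C4 and back to C3, and it has no formal charges. In both members the right-hand side has two bonds that the left-hand side lacks: C3-C4 is a new bond, joining the carbon of the sulfine to the alkyne end C4, and O5-C9 is a new bond, joining the sulfine oxygen to the other alkyne carbon. No bond drawn on the left-hand side is gone altogether. C3-S2 drops to a single bond, and the triple bond C4-C9 is drawn as a double bond in the ring. The changed group stands on C9 on each side: bonded directly to an atom whose bonds change, on an alkyne carbon at the left, and on the ring carbon that holds O5 at the right.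

The four numbers rest on the structures optimised in the gas phase; both reaction energies are defined alike: the difference between the separate, relaxed molecules of the two sides, with the left-hand side subtracted; which member has the lower, that is the more negative, reaction energy is said only for differences above 1.0 kcal/mol; only the medium changes; the reaction energies stay electronic and at B3LYP-D3(BJ)/def2-SVP. The methyl member has a reaction energy of -66.8 kcal/mol in the gas phase, the trifluoromethyl member one of -70.5 kcal/mol: the trifluoromethyl member is lower in reaction energy by 3.7 kcal/mol. In a conductor-like polarizable continuum model of acetonitrile the methyl member shows a reaction energy of -61.4 kcal/mol, the trifluoromethyl member one of -65.9 kcal/mol, so that the trifluoromethyl member lies 4.5 kcal/mol lower. The difference, the trifluoromethyl member's reaction energy less the methyl member's, is itself a reaction energy: that of a formal exchange, the trifluoromethyl member's reaction run forwards and the methyl member's run backwards. The shifts from the gas phase to the conductor-like model of acetonitrile are +5.4 kcal/mol (the methyl member) and +4.6 kcal/mol (the trifluoromethyl member); the difference was -3.7 kcal/mol and becomes -4.5 kcal/mol: a change of 0.8 kcal/mol. In this class, where 566 pairs of 461 reactions are counted, 0.5 kcal/mol is the median size of a difference's change, 4.7 kcal/mol that of a reaction energy's shift; in eight pairs out of ten the change is 1.0 kcal/mol or less; of 435 pairs with a lower member in the gas phase, that member is still the lower in the conductor-like model of acetonitrile in 411, the other one in 1, and the call is too close in 23; this pair was itself counted. Given a further pair from this class, estimate the difference in the conductor-like model of acetonitrile by the one in the gas phase; eight times out of ten the two lie within 1.0 kcal/mol; of the 435 ranked pairs the ranking survives in 411; the 0.5 kcal/mol of a difference compares with 4.7 kcal/mol for a reaction energy on its own: at least double; the counts compare one setting with the other and give no verdict on the continuum model. In this pair the difference changes by 0.8 kcal/mol, within the rule's 1.0 kcal/mol; and the trifluoromethyl member keeps the lower reaction energy from the gas phase to the conductor-like model of acetonitrile.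

How often such an estimate holds was counted on some computed cases of the class; for further cases it may hold less often.

A basis as small as def2-SVP describes oxidised sulfur poorly. B3LYP-D3(BJ)/def2-SVP puts the gas-phase reaction energies too low: on the same geometries ωB97M-V/def2-TZVP gives -54.2 kcal/mol for the methyl member and -57.6 kcal/mol for the trifluoromethyl member.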